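Which bonds change in `FC(F)(F)/[C:9](=[CH:2]/[C:6](c1ccco1)=[O:7])[O:4][SiH3:5]>>FC(F)(F)[C:9](/[CH:2]=[C:6](/c1ccco1)[O:7][SiH3:5])=[O:4]`, and how high is its barrier?

O7-Si5 has to form and O4-Si5 has to break. The step drawn here, read from left to right, is a 1,5-shift of a silyl group between the two oxygens of a silyl enol ether of a 1,3-dicarbonyl compound.

Start with the left-hand structure. The chain that joins the two oxygens reads O4, C9, C2, C6, O7: five atoms, with an oxygen at each end. Si5 is bonded to O4 and carries three hydrogens. C9 bears O4 and the trifluoromethyl group, and a double bond joins it to C2. C2 carries one hydrogen. C6 is a ketone carbon, doubly bonded to O7, and it bears a furan ring, a ring of five atoms, four carbons and one oxygen, attached through the carbon next to the ring oxygen. No atom in the drawing carries a formal charge.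

In the right-hand structure the silyl group stands on O7 and the ketone lies at the trifluoromethyl end, with C9 doubly bonded to O4. Si5 is the atom that passes, from O4 to O7. The carbon-oxygen and carbon-carbon bonds of the chain change as drawn. C9-O4 rises to a double bond. C2-C9 drops to a single bond. C6-C2 rises to a double bond. O7-C6 drops to a single bond.

Every barrier is taken from the reactant at its lowest located minimum; one level serves throughout, B3LYP-D3(BJ)/def2-SVP, and the energies are electronic; the geometries are those optimised in the gas phase, and a solvent model enters by single-point energies on them. This step's barrier is 4.4 kcal/mol in a conductor-like polarizable continuum model of acetonitrile and 4.2 kcal/mol in the SMD (solvation model based on density) continuum model of acetonitrile, a shift of -0.2 kcal/mol with the change of model. In the class as counted, 171 steps, eight of ten shifts lie from -0.3 kcal/mol to -0.2 kcal/mol, around a median of -0.2 kcal/mol; this step is one of the counted; it lies at the upper edge of that span. Should a further step of the class come up, take 0.2 kcal/mol off its barrier in the conductor-like model of acetonitrile to estimate the one in the SMD model of acetonitrile, the margin being 0.1 kcal/mol (so far does the span reach from its median); the margin tells how well the one model's barrier can stand in for the other's, nothing on either model's accuracy. For the step at hand, 4.4 kcal/mol less 0.2 kcal/mol gives 4.2 kcal/mol, the very value computed in the SMD model of acetonitrile, to the tenth; the barrier in the conductor-like model of acetonitrile, left as it is, lies 0.2 kcal/mol from the value computed in the SMD model of acetonitrile.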